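Two partners meet in this case, and much can be read from the drawing alone. In the carbene `[F:7][C:5][F:6]`, C5 carries the two fluorines F6 and F7 and no other substituent. In the alkyne `FC(F)(F)[C:9]#[C:3]c1ccc(Cl)cc1`, the triple bond joins C9, which bears the trifluoromethyl group, to C3, which bears the chlorophenyl ring. The reaction as drawn is `[F:7][C:5][F:6].FC(F)(F)[C:9]#[C:3]c1ccc(Cl)cc1>>FC(F)(F)[C:9]1=[C:3](c2ccc(Cl)cc2)[C@:5]1([F:7])[F:6]`. As drawn, from left to right, this step is an addition of a singlet carbene to an alkyne (a cyclopropene forms). Two bonds form, C5-C9 and C5-C3. The drawn product holds a three-membered ring.

The structures leave open how high the climb is and how the two new bonds share the work. From the drawing alone, the forecaster reasoned that the lone pairs on F6 and F7 would feed the empty orbital of C5. It concluded that the carbene would be only moderately electrophilic. It inferred a figure for the barrier from that reasoning. The forecaster argued that the aryl ring would push pi density toward C9. It thought that C3 would carry the cationic character. It expected C5-C9 to change before C5-C3. The forecaster judged that ring formation from the free carbene should be strongly exothermic, so the transition state should lie early. It expected a single continuous stage through one saddle with no intermediate.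

The calculation can now speak to each of these points. Throughout, barriers are counted from the complex of the two partners; unless something else is named they are given in electronic energy, in the gas phase, at B3LYP-D3(BJ)/def2-SVP. Bond orders are Wiberg bond orders in the IAO basis and charges are IAO charges.

The atoms to look at on the climb are C5, C9 and C3. 25% into the stretch of the path in which the bonds change, the electronic energy at B3LYP-D3(BJ)/def2-SVP in the gas phase stands at 9.1 kcal/mol above the complex of the two partners; C5-C9 is 2.66 Å long (bond order 0.17), C5-C3 is 2.22 Å long (0.20).

Where does the transition state lie? The transition state comes at 36% of the stretch of the path in which the bonds change. The blind forecast that the transition state would be early holds: the two forming bonds have made 33% of their change in bond order at the transition state, on average: by that measure (under 40% early, over 60% late) it is early; where it lies on the way, in per cent of the stretch, is another measure.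

How high is the climb? Energies on the same geometries give a barrier in electronic energy above the complex of the two partners at ωB97M-V/def2-TZVP//B3LYP-D3(BJ)/def2-SVP in the gas phase that comes to 15.8 kcal/mol. The path itself has a barrier in electronic energy above the complex of the two partners at B3LYP-D3(BJ)/def2-SVP in the gas phase that comes to 10.3 kcal/mol. The blind forecast of 12.0 kcal/mol for the barrier in electronic energy above the complex of the two partners at B3LYP-D3(BJ)/def2-SVP in the gas phase lies 1.7 kcal/mol over the calculated value and counts as a hit.

Do the two forming bonds change together or one after the other? The blind forecast that C5-C9 would change before C5-C3 along the path has the numbers leaning against it: they put C5-C3 ahead, though not by enough on every measure for a firm call. On the form of the path, the forecast that the path would run in one stage holds: along the path the bonds change in one stage.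

C5-C9 and C5-C3 remain the bonds to read on the other side of the saddle. 97% into the stretch of the path in which the bonds change, the electronic energy at B3LYP-D3(BJ)/def2-SVP in the gas phase stands at 23.5 kcal/mol below the complex of the two partners; C5-C9 is 1.70 Å long (bond order 0.83), C5-C3 is 1.42 Å long (1.03). The point at 97% of that stretch is not the path's end: its energy stands 30.5 kcal/mol above the minimum at the product end of the path. The calculation gives a reaction energy in electronic energy between the minima at the two ends of the path at B3LYP-D3(BJ)/def2-SVP in the gas phase that comes to -54.0 kcal/mol.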